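Reacting atoms and what hangs on them in `c1coc([C:5]([O:3][CH2:9][CH:4]=[CH2:7])=[S:6])n1>>c1coc([C:5](=[O:3])[S:6][CH2:7][CH:4]=[CH2:9])n1`: an oxazole ring sits on C5, joined through the ring carbon between its oxygen and its nitrogen, and an allyl chain sits on O3. The step drawn here, read from left to right, is a [3,3] rearrangement of an O-allylic thiono compound to the S-allylic thiolo compound, drawn as one step. The molecule on the left, `[CH2:7]=[CH:4][CH2:9][O:3][C:5](=[S:6])c1ncco1`, is the thiocarbonyl compound, with S6 as the doubly bonded atom on C5 and the chain held on oxygen through C9. The molecule on the right, `[CH2:9]=[CH:4][CH2:7][S:6][C:5](=[O:3])c1ncco1`, is the carbonyl compound, with O3 as the doubly bonded atom on C5 and the chain held on sulfur through C7. One bond is new on the product side, S6-C7, and one is gone, O3-C9. Along the chain, C9-C4 rises to a double bond and C4-C7 drops to a single bond, and the terminal alkene now ends in C9. Around C5, C5-O3 rises to a double bond and S6-C5 drops to a single bond. Nothing beyond hydrogen sits on C9, C4 or C7, and C9 and C7 are methylene carbons on both sides of the drawing. Geometries, harmonic frequencies and energies are all computed at B3LYP-D3(BJ)/def2-SVP in the gas phase; the class is one in which one molecule becomes another; each reaction energy is the difference between the reactant and the product, each at its lowest located minimum: what the product side has, less what the reactant side has. The electronic reaction energy of this step, -10.8 kcal/mol, becomes -11.6 kcal/mol with zero-point energy: the correction amounts to -0.8 kcal/mol. Every vibration keeps some energy even at absolute zero, its zero-point energy; as many molecules leave as entered, and what changes is how stiff the vibrations are. Whatever the class, over 14,077 computed steps in which one molecule becomes another, the largest with 26 non-hydrogen atoms, the corrections centre on a median of 0.0 kcal/mol, with four in five between -0.9 kcal/mol and +1.8 kcal/mol; for any such step of a class not counted here the electronic reaction energy stands as the estimate; margin 1.8 kcal/mol. Narrowed to this class (344 counted steps) the median correction is -0.8 kcal/mol and four in five fall between -1.0 kcal/mol and -0.7 kcal/mol; the step told here stands inside that range. Knowing the class sharpens the estimate: take 0.8 kcal/mol off the electronic reaction energy of a further step to reach the one with zero-point energy, margin 0.2 kcal/mol, that range's farthest reach from its median; what the margin covers is the correction's spread, not the error of a reaction energy. On this step the coarser rule adds nothing: -10.8 kcal/mol against -11.6 kcal/mol computed, 0.8 kcal/mol apart, inside the coarser rule's margin of 1.8 kcal/mol. With the class's median, -10.8 kcal/mol less 0.8 kcal/mol, the estimate for this step, -11.6 kcal/mol, meets the computed value to the tenth; of the two the class's rule lands nearer.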